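`CC(C)O[C@@H:1]1[C:4](C)=[CH:6][S:3]1>>CC(C)O/[CH:1]=[C:4](\C)[CH:6]=[S:3]`

`C[Si](C)(C)C[C@H:1]1[C:4](C)=[CH:6][S:3]1>>C[Si](C)(C)C/[CH:1]=[C:4](\C)[CH:6]=[S:3]`

The pair shown is made of two reactions of a single class: each time, from left to right as drawn, a four-electron ring opening of a 2H-thiete.

The single change between the two reactions lies in the group on C1: the isopropoxy member carries an isopropoxy group there, the (trimethylsilyl)methyl member a (trimethylsilyl)methyl group. The left-hand side of each reaction is a four-membered ring of three carbon atoms and one sulfur atom, with one carbon-carbon double bond inside the ring. The right-hand side of each is an open chain that ends in a carbon-sulfur double bond, with a carbon-carbon double bond beside it. In both reactions S3-C1 breaks, and with it the ring is gone. C4-C1 rises to a double bond. S3-C6 also rises to a double bond. C6-C4, the double bond of the ring, drops to a single bond. On the left-hand side C1 is the ring carbon bonded to S3 and C4, and the changed group stands directly on it. On the right-hand side the group stands on C1 again, now the outer end of the double bond C4-C1. In the isopropoxy member the atom attached to C1 is the oxygen of the group; in the (trimethylsilyl)methyl member it is the methylene carbon, with the silicon bonded to that carbon.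

The four numbers rest on the structures optimised at B3LYP-D3(BJ)/def2-SVP, on which the harmonic frequencies are computed at the same level; the four reaction energies are computed at B3LYP-D3(BJ)/def2-SVP for the gas phase; both reaction energies are defined alike: the difference between the reactant and the product, each at its lowest located minimum, with the left-hand side subtracted; lower means further towards the negative; at 1.0 kcal/mol or less apart, two reaction energies are too close to call; in the zero-point-corrected energy each molecule's electronic energy is raised by the zero-point energy of its harmonic vibrations. In electronic energy the isopropoxy member shows a reaction energy of -15.8 kcal/mol, the (trimethylsilyl)methyl member one of -11.7 kcal/mol; the two differ by 4.1 kcal/mol, with the isopropoxy member the lower. For the reaction energy in the zero-point-corrected energy the calculation returns -15.7 kcal/mol for the isopropoxy member and -11.6 kcal/mol for the (trimethylsilyl)methyl member: the isopropoxy member is lower in reaction energy by 4.1 kcal/mol. Subtracting the isopropoxy member's reaction energy from the (trimethylsilyl)methyl member's gives the energy of a formal exchange: the (trimethylsilyl)methyl member's reaction forwards, the isopropoxy member's backwards. The shifts from electronic energy to the zero-point-corrected energy are +0.1 kcal/mol (the isopropoxy member) and +0.1 kcal/mol (the (trimethylsilyl)methyl member): the difference stays at +4.1 kcal/mol, the same to the tenth. In this class, where 87 pairs of 82 reactions are counted, signs aside, the median is 0.1 kcal/mol for a reaction energy's shift and 0.1 kcal/mol for a difference's change, and 0.3 kcal/mol bounds the change in eight pairs out of ten; for the 64 pairs that can be ranked in electronic energy, the ranking in the zero-point-corrected energy is the same in 64, reversed in none and too close to call in none; this pair was itself counted for the class. In the case of one more pair from this class, the difference in electronic energy serves as the estimate in the zero-point-corrected energy, to within 0.3 kcal/mol eight times out of ten; the ranking is kept in 64 of 64 ranked pairs; here the difference is no steadier than a single reaction energy, whose median shift is 0.1 kcal/mol against 0.1 kcal/mol; what is measured is the change of the kind of energy, not the error of the harmonic treatment. The rule holds exactly here: the difference is the same to the tenth at both settings; in electronic energy as in the zero-point-corrected energy, the lower reaction energy belongs to the isopropoxy member.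

How often such an estimate holds was counted on some computed cases of the class; for further cases it may hold less often.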